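The question is how high the barrier of the step below stands, how long its two changing bonds are at the transition state, and where along the path that transition state lies.

The forecaster could see the structures, the bonds that change, the level and the medium; it could see no energy, no length and no bond order. The reaction as drawn is `C[Si](C)(C)C[C:5]#[C:3][C@@H:8](C)[O:2][CH:6]=[CH2:9]>>C[Si](C)(C)C[C:5]([CH2:9][CH:6]=[O:2])=[C:3]=[CH:8]C`. Reading the reactant along its chain, C5 carries the trimethylsilylmethyl group and is triple-bonded to C3. C3 is joined to C8, which carries a methyl group and is joined to O2. O2 is joined to C6 of the vinyl group, whose far end is C9. In the product, C9-C5 forms and O2-C8 breaks. C6-O2 rises to a double bond, C8-C3 rises to a double bond, C9-C6 drops to a single bond, and the triple bond between C3 and C5 gives way to the allene.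

As drawn, from left to right, this step is a propargyl Claisen-type [3,3]-sigmatropic rearrangement to an allene. In the computed transition state, the group on the carbon losing its bond to oxygen is pseudo-equatorial: seen along the breaking bond, it lies farther than that carbon's hydrogen from the carbon beyond the oxygen; the pseudo-axial arrangement was not computed, so this barrier is that of the pseudo-equatorial arrangement alone and is not shown to be the reaction's lowest.

The forecaster pictured O2, C8, C3, C5, C9 and C6 as one cyclic array. It reasoned that no charges would be created and that the barrier should reflect the cost of reorganizing six electrons around that array. The forecaster expected the methyl group on C8 to lower the barrier slightly by stabilizing partial positive character at that carbon. It expected only a small stabilization of the developing allene from the trimethylsilylmethyl group on C5. The forecaster judged the driving force strong because a carbonyl would replace an enol ether and an allene would replace an alkyne. It concluded that the transition state should be central. The forecaster then guessed a figure for the barrier and a length each for C9-C5 and O2-C8.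

Now to the calculation. Unless something else is named, an energy here is a free energy (low modes after Grimme, 1 atm) at ωB97M-V/def2-TZVP on geometries from B3LYP-D3(BJ)/def2-SVP in the gas phase, and a barrier is counted from the minimum at the reactant end of the path. The path has a single stage. For the height of this stage, the calculation gives a 30.8 kcal/mol barrier in free energy (low modes after Grimme, 1 atm) above the minimum at the reactant end of the path at ωB97M-V/def2-TZVP//B3LYP-D3(BJ)/def2-SVP in the gas phase. The blind forecast of 30.0 kcal/mol for the barrier in free energy (low modes after Grimme, 1 atm) above the minimum at the reactant end of the path at ωB97M-V/def2-TZVP//B3LYP-D3(BJ)/def2-SVP in the gas phase was 0.8 kcal/mol too low, which counts as a hit. The step as a whole comes with a reaction energy of -16.1 kcal/mol in free energy (low modes after Grimme, 1 atm) between the minima at the two ends of the path at ωB97M-V/def2-TZVP//B3LYP-D3(BJ)/def2-SVP in the gas phase.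

Next come the two bonds named in the question. For the new bond, the optimised structures have C9-C5 at 1.52 Å at the product end of the path and C9-C5 at 2.29 Å at the transition state. The forecast of 2.28 Å for C9-C5 was 0.01 Å too short, which counts as a hit. For the carbon-oxygen bond, the path has O2-C8 at 1.43 Å at the reactant end of the path and O2-C8 at 1.89 Å at the transition state. The forecast of 1.98 Å for O2-C8 was 0.09 Å too long, which counts as a hit.

The look of the transition state is a matter of bond orders. Bond orders are Wiberg bond orders in the IAO basis and charges are IAO charges, at B3LYP-D3(BJ)/def2-SVP. The saddle point has a bond order of 0.28 for C9-C5 at the transition state and a bond order of 0.44 for O2-C8. On the side of O2, the ring shows a bond order of 1.37 for C6-O2 and a bond order of 1.53 for C9-C6. On the side of C3, it shows a bond order of 1.36 for C8-C3 and a bond order of 2.37 for C3-C5.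

How far have the two bonds come? C9-C5 stands at 29% of its change in bond order, and O2-C8 stands at 52% of its change in bond order. On average the two forming and breaking bonds stand at 41% of their change in bond order. At the transition state, C9-C5 is less advanced than O2-C8. The blind forecast that the transition state would be central holds: this is a central transition state.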